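The forecaster could see the two structures, the bonds that change, the level and the medium, and it could see no number from the calculation. The step as drawn is `COC(=O)[C:3]#[N+:7][N-:5]C.CS[C:6]#[C:2]C>>COC(=O)[c:3]1[n:7][n:5](C)[c:2](C)[c:6]1SC`. The step drawn here, read from left to right, is a 1,3-dipolar cycloaddition of a nitrile imine to an alkyne. Partner A is `C[N-:5][N+:7]#[C:3]C(=O)OC`, which bears C3, N5 and N7, and partner B is `C[C:2]#[C:6]SC`, which bears C2 and C6.

In partner A the chain of three atoms runs from C3, which carries the ester group, through N7 to N5, which carries a methyl group. In partner B the triple bond joins C6, which carries the methylthio group, to C2, which carries a methyl group. C3 and N5 are the two ends of partner A, and C6 and C2 are the two ends of the triple bond, so each end of one partner has an end of the other to bond to. Two new bonds form, C3-C6 and N5-C2, and the product is a five-membered ring in which N5 and N7 stay bonded to each other.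

The forecaster reasoned that the ester group made C3 the electrophilic end of partner A. It expected N5 to stay the richer end. It thought the sulfur lone pair would push density into the triple bond and leave C2 the richer carbon. The forecaster thought C6 would be the poorer carbon. To the forecaster, joining C3 to C6 and N5 to C2 was not the cleanest electronic match. It reasoned that the small methyl group on C2 would leave the approach open. The forecaster thought a polarizable alkyne and a strongly polarized dipole should set the height of the barrier. The forecaster inferred its figure above the complex of the two partners from these points.

The forecaster reasoned that the carbon end of a nitrile imine was its more reactive end, so C3-C6 should be the shorter of the forming bonds at the transition state and N5-C2 the longer. The forecaster reasoned that a strongly stabilized product and a very exothermic step would place the transition state early. It expected both forming bonds to be still long there.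

Now to the calculation. Unless the sentence names something else, read every energy as electronic energy at ωB97M-V/def2-TZVP on geometries from B3LYP-D3(BJ)/def2-SVP in the gas phase and every barrier as measured from the complex of the two partners. The saddle point has a single imaginary frequency of 312i cm-1. C3-C6 makes up 59% of the stretching of the two forming bonds in the imaginary mode, and N5-C2 makes up 41% of the stretching of the two forming bonds in the imaginary mode. Along the path the bonds change in one stage.

Next come the frontier orbitals of the two partners. On these, the gap from the HOMO of partner A to the LUMO of partner B at B3LYP-D3(BJ)/def2-SVP, 6.7 eV, is larger than the gap from the HOMO of partner B to the LUMO of partner A at B3LYP-D3(BJ)/def2-SVP, 4.5 eV. What does it cost to bend the two molecules into the shape they have at the saddle point, and what comes back once they interact? The 10.0 kcal/mol of electronic energy to distort partner A, the 7.7 kcal/mol of electronic energy to distort partner B and the electronic interaction energy of -12.5 kcal/mol between them add up to the barrier of 5.2 kcal/mol in electronic energy above the separated molecules at B3LYP-D3(BJ)/def2-SVP in the gas phase. One more check concerns the surroundings. Going from the gas phase to the SMD (solvation model based on density) continuum model of acetonitrile at B3LYP-D3(BJ)/def2-SVP, in electronic energy, raises the barrier, counted from the separated molecules, by 1.4 kcal/mol.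

The main figure for this step is a barrier that comes to 13.7 kcal/mol above the complex of the two partners, in electronic energy at ωB97M-V/def2-TZVP//B3LYP-D3(BJ)/def2-SVP in the gas phase. The blind forecast of 15.0 kcal/mol for the barrier in electronic energy above the complex of the two partners at ωB97M-V/def2-TZVP//B3LYP-D3(BJ)/def2-SVP in the gas phase proved 1.3 kcal/mol too high, which counts as a hit. The whole path comes to a reaction energy that comes to -108.8 kcal/mol between the minima at the two ends of the path, in electronic energy at ωB97M-V/def2-TZVP//B3LYP-D3(BJ)/def2-SVP in the gas phase.

Back at the saddle point, the optimised structure has C3-C6 at 2.37 Å at the transition state, set against C3-C6 at 1.43 Å at the product end of the path. The blind forecast of 2.20 Å for C3-C6 at the transition state proved 0.17 Å too short. The other forming bond stands at N5-C2 at 2.41 Å, set against N5-C2 at 1.37 Å at the product end of the path. The blind forecast of 2.50 Å for N5-C2 at the transition state proved 0.09 Å too long, which counts as a hit.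

How far have the bonds come? The charges are IAO charges and the bond orders are of Wiberg's kind, in the IAO basis, at B3LYP-D3(BJ)/def2-SVP. The saddle point has C3-C6 with a bond order of 0.21 at the transition state and N5-C2 with a bond order of 0.18. Inside the partners the calculation shows N7-N5 with a bond order of 1.51, C3-N7 with a bond order of 2.02 and C6-C2 with a bond order of 2.49. C3-C6 has covered 16% of the way to its product bond order, and N5-C2 has covered 14% of the way to its product bond order. C3-C6 and N5-C2 are about equally far along at the transition state. On average the two forming bonds stand at 15% of their change in bond order at the transition state. The blind forecast that the transition state would be early holds: the saddle point is early.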